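Start with the groups next to the metal, all of them in this drawing: `CN1CCC(CCC[C@H]2Cc3ccccc3[C:6]2=[O:1])CC1.[IrH+:5]<-1<-2<-3<-4<-5([O:4]CC[NH:3]5C)<-[cH]5[cH]4[cH]1[cH-]3[cH]52>>CN1CCC(CCC[C@H]2Cc3ccccc3[C@H:6]2[OH:1])CC1.[Ir+:5]<-1<-2<-3<-45([N:3](CC[O:4]5)C)<-[cH]5[cH-]1[cH]2[cH]3[cH]54`. The ligands on Ir5 at the start include cyclopentadienyl and an amino alkoxide. Ir5 also holds the hydride H5, and N3 of the chelate still carries H3 and a methyl group, with a carbon chain joining N3 to O4. The charges drawn on the metal and on its ring cancel, and the complex is neutral. The other partner is an indanone: C6 is its carbonyl carbon, bonded to O1 and directly to the fused benzene ring, and the neighbouring ring carbon bears a propyl chain ending in a methylpiperidine. What happens here is a transfer of two hydrogens, one from iridium and one from nitrogen, to a carbonyl group. In the drawing C6-H5 and O1-H3 form, and Ir5-H5 and N3-H3 break. The energies and coordinates were computed with a neural network potential named OrbMol v2. The two drawn molecules form one complex at the start and at the end.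

The forecaster saw the drawing, the kind of step, the method and a note on the starting form, but no number. The forecaster pictured the start as a hydrogen-bonded pair, with the N3-H3 proton held to carbonyl O1 and hydride H5 lined up on C6, and took the transfer to run outside the metal's coordination sphere in a single concerted cyclic motion, without the ketone first attaching to iridium. Counting from that bound minimum carried no entropy penalty, it reasoned, and the barrier looked modest. It took electron-rich iridium, pushed further by the anionic alkoxide O4 and the ring ligand, to make H5 strongly hydridic, but it judged the ketone only moderately electrophilic, as aryl conjugation stabilised it and was lost at C6. It also weighed some crowding from the substituted ring carbon next door against a weak attractive contact between the aryl face and the ring ligand. It expected the hydride to lead and H3 to lag, with O1 taking on alkoxide character while N3-H3 still held it. On the energy change, it set the new carbon-hydrogen and oxygen-hydrogen bonds against an electron-poor amido metal, partly relieved by donation from N3 and O4, and counted on the product alcohol staying hydrogen-bonded to a basic site to recover much of the cost. The forecaster therefore judged the step slightly uphill and expected a fairly late saddle point, with Ir5-H5 stretched only modestly.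

Now the calculation. Only this step of the cycle was computed. The aromatic ring on C6 faces the ring ligand of Ir5, and the opposite arrangement was not computed. OrbMol v2 aims to copy ωB97M-V/def2-TZVPD; a small network taught at this level on like steps corrected its electronic energies. The electronic energies include no zero-point energy, while a hydrogen moves in this step. The measure is gas-phase electronic energy, from the first minimum. This step carries a barrier of 24.5 kcal/mol. One arrangement and conformer of the partners was followed, and a lower one may exist. The guess for the barrier, 9.0 kcal/mol, proved 15.5 kcal/mol too low. Where does the end sit? The end lies 11.7 kcal/mol above the start. That leaves 12.8 kcal/mol for the reverse step. For end minus start the forecast stood at 2.0 kcal/mol, 9.7 kcal/mol too low.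

On to the lengths, hydride first. How far has H5 travelled from the metal? Ir5-H5 is 1.59 Å in the starting form and 1.93 Å at the top of the barrier, and the forecast of 1.75 Å for Ir5-H5 at the saddle point lay 0.18 Å too short. Now the carbon side of the same hydrogen. C6-H5 goes from 1.22 Å at the top of the barrier to 1.10 Å in the final form; for C6-H5 in the transition state the forecast was 1.50 Å, 0.28 Å too long. The hydride still bridges metal and carbon at the saddle point, nearer to carbon, while the proton is on the move. Next comes H3, the hydrogen on N3. N3-H3 passes from 1.02 Å in the starting form to 1.19 Å at the top of the barrier, and O1-H3 is 0.97 Å in the final form. The saddle-point length of O1-H3 is left out, as the method fixes it less well. The angles at the moving hydrogens deserve a note too. The angle Ir5-H5-C6 measures 149° at the top of the barrier, and at the top of the barrier the angle N3-H3-O1 comes to 170°. Then the carbonyl bond itself. At the top of the barrier O1-C6 is 1.32 Å; it is 1.21 Å in the starting form and 1.41 Å in the final form. Last, the chelate's grip on the metal. Ir5-N3 runs from 2.14 Å through 2.09 Å at the top of the barrier to 1.94 Å, while Ir5-O4 stands at 1.99 Å at the top of the barrier, against 2.05 Å in the starting form and 1.96 Å in the final form.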